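Which bonds have to be made, and which broken, in `Fc1ccc([C:1]#[N+:6][O-:4])cc1.FC(F)(F)[C:3]#[CH:5]>>Fc1ccc(-[c:1]2[n:6][o:4][c:3](C(F)(F)F)[cH:5]2)cc1`? As drawn, from left to right, this step is a 1,3-dipolar cycloaddition of a nitrile oxide to an alkyne.

You start with two molecules on the left. One of them, `[O-:4][N+:6]#[C:1]c1ccc(F)cc1`, has a triple bond between C1 and N6, and its oxygen, O4, hangs on N6. The drawing puts a formal plus charge on N6 and a formal minus charge on O4. What sits on C1? A fluorophenyl ring, with the fluorine at the ring position opposite C1. The other molecule, `[CH:5]#[C:3]C(F)(F)F`, is a small alkyne with a triple bond between C3 and C5. What sits on those two carbons? C3 bears the trifluoromethyl group and C5 bears a hydrogen.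

Now you can pair up the ends. C1-C5 forms, joining the carbon of the first molecule to the hydrogen-bearing end of the alkyne. O4-C3 forms, joining the oxygen to the alkyne carbon with the trifluoromethyl group. What, then, is broken? As drawn, you lose no link between two atoms outright: you lose one bond's worth from each triple bond instead. Written with alternating bonds, C1-N6 drops to a double bond, and C5-C3 drops to a double bond.

On the right you have one molecule, `Fc1ccc(-[c:1]2[cH:5][c:3](C(F)(F)F)[o:4][n:6]2)cc1`, and its five-membered ring runs C1, N6, O4, C3, C5. The formal charges on N6 and O4 are gone from the drawing.

Energies, geometries and harmonic frequencies alike come from B3LYP-D3(BJ)/def2-SVP, gas phase; in this class two molecules become one; both reaction energies are differences between the separate, relaxed molecules of the two sides, product side less reactant side; each species counts as an ideal gas at 1 atm, 298.15 K. This step has an electronic reaction energy of -83.4 kcal/mol; in free energy it stands at -66.7 kcal/mol: a correction of +16.7 kcal/mol. The entropy term alone comes to +13.3 kcal/mol: the product is one molecule where two moved and turned freely, and that motion is now vibration; zero-point energy and thermal enthalpy make up the other +3.4 kcal/mol of the correction. Across all classes, over 22,021 computed steps in which two molecules become one (none larger than 28 non-hydrogen atoms), +18.1 kcal/mol is the median correction, and from +16.1 kcal/mol to +19.7 kcal/mol lie four in five; a step of an unknown class can go by this: add 18.1 kcal/mol to its electronic reaction energy, give or take 2.0 kcal/mol. That count is mostly of cycloadditions, though, and a whole class of any kind can lie outside its margin, often at about 15 kcal/mol. Narrowed to this class (231 counted steps) the median correction is +18.6 kcal/mol and four in five fall between +17.1 kcal/mol and +20.4 kcal/mol; this step's own correction lies under that range. The reaction energy in free energy of a further step of this class is estimated by its electronic reaction energy plus 18.6 kcal/mol, the margin being 1.8 kcal/mol (how far that range reaches from its median); such a margin covers the correction alone and says nothing of how accurate either reaction energy is. Here the rule by the count of molecules yields -65.3 kcal/mol and the calculation -66.7 kcal/mol: a gap of 1.4 kcal/mol, inside that rule's margin of 2.0 kcal/mol. With the class known, -83.4 kcal/mol plus 18.6 kcal/mol comes to -64.8 kcal/mol, which leaves 1.9 kcal/mol to the computed -66.7 kcal/mol, outside the class's margin of 1.8 kcal/mol; here the coarser rule comes nearer.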